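The bonds to be made and broken stand in the reaction `[C-:3]#[O+:7].[H]/N=[C:9](\C(=O)O)[NH:4]O>>[H]/N=[C:9](\C(=O)O)[C:3](=[O:7])[NH:4]O`: C3-C9 and N4-C3 are to be made, and N4-C9 is to be broken. What changes in this step is this: a carbon-carbon bond forms, a carbon-nitrogen bond forms, a carbon-nitrogen bond breaks and a carbon-oxygen triple bond becomes a double bond; the class of this step holds steps that start from two molecules, taken from a public data set and computed anew, that share one pattern of such changes with it. Of a structure only the changing bonds, and which of them have an atom in common, decide on membership; 10 non-hydrogen atoms is the largest member's size. One partner is carbon monoxide, in which C3 carries the formal negative charge, O7 carries the formal positive charge, and O7 is the only neighbour of C3. The other partner is a carboxylic acid. Its carbon C9 has three neighbours: an imine nitrogen bearing one hydrogen, joined by a double bond; the carbon of the carboxylic acid group; and N4, joined by a single bond. N4 bears one hydrogen and a hydroxyl group. C9 and N4 are the two ends of the bond that breaks, and C3 is the one atom that has to bind to both of them. At the saddle point C3, C9 and N4 form a ring of three atoms, and O7 lies outside it. In the product the carbon monoxide unit stands inserted between C9 and N4. C9 now bears C3 in place of N4, and C3 bears O7 as a carbonyl oxygen together with N4, which gives a hydroxamic acid group. No formal charge remains. Electronic energies in the gas phase, barriers from the separated molecules; both levels on geometries from B3LYP-D3(BJ)/def2-SVP. The barrier of this step: 68.4 kcal/mol at M06-2X/def2-TZVP; 68.9 kcal/mol at ωB97M-V/def2-TZVP; the move, +0.5 kcal/mol. Of its class 68 steps are computed alike: for them that move has a median of +0.5 kcal/mol, and eight of ten lie between -0.4 kcal/mol and +1.3 kcal/mol: this step lies inside that span. In the median the class hardly moves, by +0.5 kcal/mol: what matters is the allowance; take the barrier at M06-2X/def2-TZVP of a next step computed alike and add the median of its class; the barrier at ωB97M-V/def2-TZVP should lie within 0.9 kcal/mol of that: eight of ten or more of the counted steps lay inside. Taken as it is, this step's barrier at M06-2X/def2-TZVP misses the one at ωB97M-V/def2-TZVP by 0.5 kcal/mol; once the median is added the distance is 0.0 kcal/mol (the sum: 68.9 kcal/mol): within the allowance. This step belongs to the 68 steps counted.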